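`C/[CH:7]=[CH:4]/[CH:8]=[CH:5]/C=O.FC(F)[CH:2]=[O:3]`

Take the ring of six reacting atoms: C7, C4, C8, C5, O3 and C2. Here is the step that closes it: `C/[CH:7]=[CH:4]/[CH:8]=[CH:5]/C=O.FC(F)[CH:2]=[O:3]>>C[C@@H:7]1[CH:4]=[CH:8][C@H:5](C=O)[O:3][C@@H:2]1C(F)F`. As drawn, from left to right, this step is a hetero-Diels-Alder reaction of a diene with a heterodienophile.

Read the left side of the drawing. In the chain, C7 carries the methyl group and C5 carries the formyl group; C7-C4 and C8-C5 are drawn double, and C4-C8 is drawn single. The other molecule brings C2, which bears the difluoromethyl group and is doubly bonded to O3. What has to change? Two bonds form, C7-C2 and C5-O3. C2-O3 drops to a single bond, C7-C4 and C8-C5 each drop to a single bond, and C4-C8 rises to a double bond. In the calculation, the transition state is endo, with the formyl group on C5 s-cis to the C8-C5 double bond.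

Now you have a saddle point, and here are the questions. Which number do you quote as its barrier? And how far does that number move when you change the level of theory?

Every energy needs its terms stated: what follows is electronic energy at ωB97M-V/def2-TZVP on geometries from B3LYP-D3(BJ)/def2-SVP in the gas phase, with each barrier counted from the separated molecules, wherever nothing else is named. So how high is the climb? It comes out as a barrier of 24.3 kcal/mol above the separated molecules, in electronic energy at ωB97M-V/def2-TZVP//B3LYP-D3(BJ)/def2-SVP in the gas phase.

Is that the only number you can quote? Hold the geometries fixed and change the level alone. The barrier in electronic energy above the separated molecules in the gas phase, always with the saddle point and the minima on both sides as optimised at B3LYP-D3(BJ)/def2-SVP, comes to 18.5 kcal/mol at B3LYP-D3(BJ)/def2-SVP, 24.5 kcal/mol at B3LYP-D3(BJ)/def2-TZVP, 22.4 kcal/mol at M06-2X/6-311+G(d,p), 24.6 kcal/mol at ωB97X-D/6-311+G(d,p) and 24.3 kcal/mol at ωB97M-V/def2-TZVP.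

Now measure these against the level that produced the geometries. Set against B3LYP-D3(BJ)/def2-SVP, B3LYP-D3(BJ)/def2-TZVP//B3LYP-D3(BJ)/def2-SVP raises the barrier, counted from the separated molecules, by 6.0 kcal/mol; both barriers are in electronic energy in the gas phase. What about the next level? Set against B3LYP-D3(BJ)/def2-SVP, M06-2X/6-311+G(d,p)//B3LYP-D3(BJ)/def2-SVP raises the barrier, counted from the separated molecules, by 3.9 kcal/mol; both barriers are in electronic energy in the gas phase. And the one after it? Set against B3LYP-D3(BJ)/def2-SVP, ωB97X-D/6-311+G(d,p)//B3LYP-D3(BJ)/def2-SVP raises the barrier, counted from the separated molecules, by 6.1 kcal/mol; both barriers are in electronic energy in the gas phase.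

Where does the step lead? It ends at `C[C@@H:7]1[CH:4]=[CH:8][C@H:5](C=O)[O:3][C@@H:2]1C(F)F`, a six-membered ring holding O3, with the methyl group on C7, the difluoromethyl group on C2 and the formyl group on C5. The step has a reaction energy of -20.6 kcal/mol between the minima at the two ends of the path, in electronic energy at B3LYP-D3(BJ)/def2-SVP in the gas phase. The path ends with a reaction energy of -24.4 kcal/mol between the minima at the two ends of the path, in electronic energy at ωB97M-V/def2-TZVP//B3LYP-D3(BJ)/def2-SVP in the gas phase.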